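I start with what is drawn. The acetyl member runs `C/[N+:3]([CH2-:4])=[CH:7]\[C:2](C)=O.c1ccc([C:8]#[CH:6])nc1>>C[N:3]1[CH2:4][CH:6]=[C:8](c2ccccn2)[C@@H:7]1[C:2](C)=O`. C7 carries the acetyl group through C2. C4 is a bare methylene end. N3 sits between them and carries a methyl group. On the alkyne, C8 carries the pyridine ring and C6 carries a hydrogen. The vinyl member has the same alkyne and swaps one group: its ylide is `C=C/[CH:7]=[N+:3](\C)[CH2-:4]`. That is the whole change, vinyl for acetyl on C7. I fix where it sits. C7 is a reacting atom, and it gains a bond. C7-C8 forms, and C4-C6 forms. C8-C6 is drawn triple on the left and double on the right, and N3-C7 is drawn double on the left and single on the right. The product ring has five atoms as drawn: N3, C4, C6, C8 and C7.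

Now I ask what one group on C7 should do. The forecaster reasoned that the acetyl carbonyl would drain charge from C7 onto oxygen. It reasoned that this would stabilize the ylide and drop its frontier orbital. The forecaster expected the alkyne to meet a less nucleophilic C7 there. The forecaster thought that a vinyl group would leave the ylide soft and high-lying. The forecaster expected the vinyl member to have the lower barrier. It guessed the size of the gap as well.

I need a convention now: barriers are counted from the separated molecules; unless something else is named they are given in electronic energy, in the gas phase, at ωB97M-V/def2-TZVP//B3LYP-D3(BJ)/def2-SVP. The order of the two members: the blind forecast that the vinyl member would have the lower barrier holds: the barrier in electronic energy above the separated molecules at ωB97M-V/def2-TZVP//B3LYP-D3(BJ)/def2-SVP in the gas phase for the vinyl member, -3.2 kcal/mol, is lower than that for the acetyl member, 0.6 kcal/mol. The blind forecast of 2.5 kcal/mol for the gap by which the vinyl member would lie below the other, both barriers taken in electronic energy above the separated molecules at ωB97M-V/def2-TZVP//B3LYP-D3(BJ)/def2-SVP in the gas phase, came out 1.3 kcal/mol too small, which counts as a hit. In the calculation, the barrier in electronic energy above the separated molecules at ωB97M-V/def2-TZVP//B3LYP-D3(BJ)/def2-SVP in the gas phase of the vinyl member lies 3.8 kcal/mol below that of the acetyl member.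

Now I open each transition state. Charges are IAO charges and bond orders are Wiberg bond orders in the IAO basis, at B3LYP-D3(BJ)/def2-SVP. The transition state is early in both members. The acetyl member has its carbonyl group turned s-cis to the reacting N3-C7 double bond there. In the vinyl member the reacting atoms form a ring of five atoms there.

I go to the bond on the changed atom. C7-C8 at the transition state of the acetyl member, 2.71 Å, is shorter than that bond at the transition state of the vinyl member, 2.83 Å. Then the bond on the methylene end. C4-C6 at the transition state of the vinyl member, 2.34 Å, is longer than that bond at the transition state of the acetyl member, 2.25 Å. Now I hold each member on its own. Within the acetyl member, C4-C6 at the transition state of the acetyl member, 2.25 Å, is shorter than C7-C8, 2.71 Å. Within the vinyl member, C4-C6 at the transition state of the vinyl member, 2.34 Å, is shorter than C7-C8, 2.83 Å.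

Charges come next. At the two ylide carbons, the charge on C7 at the transition state of the vinyl member, -0.11 e, is more positive than that at the transition state of the acetyl member, -0.18 e, and the charge on C4 at the transition state of the vinyl member, -0.27 e, is more negative than that at the transition state of the acetyl member, -0.21 e. At the two alkyne carbons, the charge on C8 at the transition state of the acetyl member, -0.04 e, is more positive than that at the transition state of the vinyl member, -0.07 e, and the charge on C6 at the transition state of the acetyl member, -0.23 e, and that at the transition state of the vinyl member, -0.22 e, are about the same.

Where does the step end? As computed, the reaction energy in electronic energy between the separate, relaxed molecules of the two sides at ωB97M-V/def2-TZVP//B3LYP-D3(BJ)/def2-SVP in the gas phase for the acetyl member, -79.1 kcal/mol, is higher than that for the vinyl member, -86.4 kcal/mol. I read the pair of barriers once more. The barrier in electronic energy above the separated molecules at B3LYP-D3(BJ)/def2-SVP in the gas phase for the acetyl member, -3.9 kcal/mol, is higher than that for the vinyl member, -8.2 kcal/mol.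

In this pair, does the barrier go along with the C7-C8 distance at the transition state? In this pair the lower barrier in electronic energy above the separated molecules at ωB97M-V/def2-TZVP//B3LYP-D3(BJ)/def2-SVP in the gas phase goes with the longer C7-C8 distance at the transition state.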